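`C[C:3]#[C:9]C.Fc1c(F)c(F)c([S:7][OH:1])c(F)c1F>>C/[CH:3]=[C:9](\C)[S@:7](c1c(F)c(F)c(F)c(F)c1F)=[O:1]`

`C[C:3]#[C:9]C.COC(=O)C[S:7][OH:1]>>COC(=O)C[S@:7](/[C:9](C)=[CH:3]/C)=[O:1]`

Taken from left to right as drawn, each of the two reactions is a syn addition of a sulfenic acid to an alkyne over five centres, giving the vinyl sulfoxide.

One group is swapped between the two structures, the group on S7: the pentafluorophenyl member has a six-membered aromatic carbon ring there, carrying five fluorines, and the (methoxycarbonyl)methyl member has a methylene carbon bearing the ester group.

Left-hand side of each reaction: two separate molecules. One is the alkyne, with a methyl group on each of C3 and C9, and it is the identical molecule in both members. The other is the sulfenic acid, where S7 is bonded to O1 and O1 is bonded to H1.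

Right-hand side of each reaction: one molecule, the vinyl sulfoxide.

The bond changes are identical for both members. C3-H1 forms, C9-S7 forms, and O1-H1 breaks. C3-C9 is drawn triple on the left and double on the right. The sulfur-oxygen bond is drawn single on the left and double on the right.

Where the changed group sits: directly on S7 on both sides, and S7 is one of the atoms whose bonds change. In the pentafluorophenyl member, a ring carbon without fluorine is bonded to S7, and the fluorines are on the five ring carbons further off. In the (methoxycarbonyl)methyl member, the methylene carbon is bonded to S7, and the ester carbonyl carbon is one atom further off.

Only the medium changes; the reaction energies stay electronic and at B3LYP-D3(BJ)/def2-SVP; the same structures, those optimised in the gas phase, are used in both media; reaction energies are ranked with their signs, the more negative being the lower, and not ranked at 1.0 kcal/mol or less apart; for both members the reaction energy is taken between the separate, relaxed molecules of the two sides, right-hand side less left-hand side.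

The pentafluorophenyl member has a reaction energy of -19.3 kcal/mol in the gas phase, the (methoxycarbonyl)methyl member one of -21.6 kcal/mol: the (methoxycarbonyl)methyl member is lower in reaction energy by 2.3 kcal/mol.

In a conductor-like polarizable continuum model of acetonitrile, -19.2 kcal/mol is computed as the reaction energy of the pentafluorophenyl member, -22.2 kcal/mol as that of the (methoxycarbonyl)methyl member: the (methoxycarbonyl)methyl member is lower in reaction energy by 3.0 kcal/mol.

The difference, the (methoxycarbonyl)methyl member's reaction energy less the pentafluorophenyl member's, is what a formal exchange would cost or give: the (methoxycarbonyl)methyl member's reaction forwards together with the pentafluorophenyl member's backwards.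

Putting the conductor-like model of acetonitrile in place of the gas phase shifts the pentafluorophenyl member's reaction energy by +0.1 kcal/mol and the (methoxycarbonyl)methyl member's by -0.6 kcal/mol; the difference between the two changes by 0.7 kcal/mol, from -2.3 kcal/mol to -3.0 kcal/mol.

The count for this class covers 279 pairs built from 200 reactions: signs aside, the median is 0.9 kcal/mol for a reaction energy's shift and 0.5 kcal/mol for a difference's change, and 1.0 kcal/mol bounds the change in eight pairs out of ten; a lower member is named in the gas phase in 191 pairs; in the conductor-like model of acetonitrile that member stays lower in 176, gives way in none, and the call is too close in 15; this pair was itself counted for the class.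

For one more pair from the class, take the difference in the conductor-like model of acetonitrile to be its value in the gas phase: within 1.0 kcal/mol of that value eight times out of ten; the lower member stays the lower in 176 of 191 pairs that can be ranked; one reaction energy alone shifts by 0.9 kcal/mol in the median, more than the 0.5 kcal/mol of a difference but short of double; the accuracy of the continuum model is not what these counts test.

In this pair the difference changes by 0.7 kcal/mol, within the rule's 1.0 kcal/mol; and the (methoxycarbonyl)methyl member keeps the lower reaction energy from the gas phase to the conductor-like model of acetonitrile.

How often such an estimate holds was counted on some computed cases of the class; for further cases it may hold less often.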